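The groups at the reacting atoms can be read from the drawing: `Br[C:5]([CH:1]=[CH2:2])=[CH2:6].COC[C:9](C)=[S:4]>>COC[C@@:9]1(C)[CH2:2][CH:1]=[C:5](Br)[CH2:6][S:4]1`. As drawn, from left to right, this step is a hetero-Diels-Alder reaction of a diene with a thiocarbonyl compound.

The diene, `[CH2:2]=[CH:1][C:5](=[CH2:6])Br`, carries its bromine on the inner carbon C5, next to the methylene end C6. The other inner carbon, C1, bears a hydrogen and is joined to the second methylene end, C2. The thiocarbonyl compound, `COC[C:9](C)=[S:4]`, has its carbon-sulfur double bond between C9 and S4, and C9 bears a methyl group and a methoxymethyl group, the ether oxygen of which stands one carbon away from C9. Two bonds form: C2-C9 forms at the diene end that lies away from the bromine-bearing carbon, and C6-S4 forms at the end next to it. C9-S4 drops to a single bond, C2-C1 drops to a single bond and C5-C6 drops to a single bond, while C1-C5 rises to a double bond. The product holds a new ring in which S4 links C6 to C9, and C9 now bears four different groups: the methyl group, the methoxymethyl group, C2 and S4, in the configuration drawn.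

The two barriers are taken from the separated molecules; one level serves throughout, B3LYP-D3(BJ)/def2-SVP in the gas phase, for geometries and harmonic frequencies too; in this class two molecules meet at the saddle point. At absolute zero the vibrations still hold energy, the zero-point energy; its change up to the saddle point corrects the electronic barrier. For this step the calculation gives 4.6 kcal/mol in electronic energy and 6.3 kcal/mol with zero-point energy: its correction is +1.7 kcal/mol. Counted over 148 of the class's steps, the correction has a median of +1.4 kcal/mol; the middle four fifths reach from +0.9 kcal/mol to +1.8 kcal/mol; the step told here lies inside that range. Expect a further step's barrier with zero-point energy to be its electronic barrier plus 1.4 kcal/mol, with a margin of 0.5 kcal/mol, as in at least four of five counted steps of the class. 4.6 kcal/mol plus 1.4 kcal/mol makes 6.0 kcal/mol; computed: 6.3 kcal/mol; the gap, 0.3 kcal/mol, lies inside the margin.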